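`C[C@:1](C(F)(F)C(F)(F)F)([CH2:7][CH:5]=[CH2:3])[CH:2]=[CH2:9]>>C/[C:1](C(F)(F)C(F)(F)F)=[CH:2]\[CH2:9][CH2:3][CH:5]=[CH2:7]`

`C[C@:1](c1ccoc1)([CH2:7][CH:5]=[CH2:3])[CH:2]=[CH2:9]>>C/[C:1](c1ccoc1)=[CH:2]\[CH2:9][CH2:3][CH:5]=[CH2:7]`

The two reactions drawn here belong to one class: read from left to right, each is a Cope rearrangement.

What stays the same in both: an open chain of six carbons, running C9, C2, C1, C7, C5, C3, with a double bond at each end, C2-C9 and C3-C5. C1 is the quaternary carbon of the chain. It carries a methyl group, a vinyl group made of C2 and C9, an allyl group made of C7, C5 and C3, and one further group. The new bond C3-C9 forms between the chain ends, and C7-C1 breaks. C2-C9 drops to a single bond, C3-C5 drops to a single bond, C1-C2 rises to a double bond and C5-C7 rises to a double bond.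

The one change is that further group on C1. In the pentafluoroethyl member it is a two-carbon chain with five fluorines: two on the carbon bonded to C1, three on the terminal carbon. In the 3-furyl member it is a five-membered ring of four carbons and one oxygen, bonded to C1 through a ring carbon. In each member the group sits directly on C1, an atom of the bond that breaks.

Each product is again a diene. C9 and C3 are now two linked methylene carbons, with C5-C7 as a terminal double bond at one end of the chain. At the other end stands C1-C2, with the methyl and the varied group both on C1.

A barrier means, for both members, the height above the reactant at its lowest located minimum; all barriers here are electronic energies in the gas phase; each structure is the one optimised at B3LYP-D3(BJ)/def2-SVP, whatever the level of its energy; no lower barrier is named where the two lie within 1.0 kcal/mol.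

For the pentafluoroethyl member the barrier at B3LYP-D3(BJ)/def2-SVP is 27.7 kcal/mol, for the 3-furyl member it is 28.6 kcal/mol; the gap, 0.9 kcal/mol, is too close to call.

At ωB97M-V/def2-TZVP, the pentafluoroethyl member has a barrier of 34.7 kcal/mol and the 3-furyl member one of 36.7 kcal/mol; the gap is 2.0 kcal/mol, and the lower barrier is the pentafluoroethyl member's.

Between B3LYP-D3(BJ)/def2-SVP and ωB97M-V/def2-TZVP the two barriers move by +7.0 kcal/mol (the pentafluoroethyl member) and +8.1 kcal/mol (the 3-furyl member); the gap, the 3-furyl member's barrier less the pentafluoroethyl member's, goes from +0.9 kcal/mol to +2.0 kcal/mol: a move of 1.1 kcal/mol.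

For the 249 pairs counted in this class, which 192 reactions make up, barriers move by 7.7 kcal/mol in the median, gaps by 0.7 kcal/mol, each taken without its sign; in eight of ten pairs the gap moves by 1.4 kcal/mol at most; where the gap is called at B3LYP-D3(BJ)/def2-SVP, in 150 pairs, the order holds at ωB97M-V/def2-TZVP in 126, turns in none and is too close to call in 24; this pair is among those counted.

Should a further pair of this class come up, the estimate of the gap at ωB97M-V/def2-TZVP is the gap at B3LYP-D3(BJ)/def2-SVP, to within 1.4 kcal/mol in eight cases of ten; the barriers themselves move at least twice as far: 7.7 kcal/mol in the median against 0.7 kcal/mol; how true either level is lies outside these numbers.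

With 1.1 kcal/mol, the move of this pair's gap lies within the 1.4 kcal/mol that eight of ten keep; too close to call at B3LYP-D3(BJ)/def2-SVP, the pair's order is called at ωB97M-V/def2-TZVP: the pentafluoroethyl member has the lower barrier.

How often such an estimate holds was counted on some computed cases of the class; for further cases it may hold less often.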